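The drawing shows two molecules on the left and one on the right: `c1cc2NC(O[C@@](C[CH:1]=[CH2:4])(c2cc1Cl)C(F)(F)F)=O.[O-:3][N+:9]#[C:6]C1CCCCC1>>C1CC(CCC1)[C:6]1=[N:9][O:3][C@H:1](C[C@@]2(C(F)(F)F)c3cc(Cl)ccc3NC(O2)=O)[CH2:4]1`. In the substrate, an allyl side chain hangs on a ring carbon that also bears a trifluoromethyl group. That ring is fused to a chlorinated benzene ring. The side chain carries the double bond between C1 and C4, and C4 is the terminal methylene. The cyclohexyl nitrile oxide has its cyclohexyl group on C6. C6 is triply bonded to N9, which bears a positive formal charge, and O3 bears a negative one.

What must change between the two sides? The product carries a new five-membered ring. C4-C6 forms, C1-O3 forms, and C4-C1 becomes single. In the product, C6 and N9 are joined by a double bond. The reaction is a cycloaddition of a nitrile oxide to a terminal alkene.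

How high should the barrier be, and how long should the forming bonds be at the saddle point? The forecaster saw the drawings, the changing bonds, the method and what was asked, and no number. The forecaster reasoned that the new bonds would form in a single step, with one transition state and no intermediate. The forecaster judged the alkene to be nearly unactivated, with the trifluoromethyl group and the ring one methylene away. The forecaster argued that these groups would pull on the double bond only mildly. The forecaster thought that the dipole would bend readily and that the new ring would be strongly favoured. The forecaster reasoned that in the gas phase dispersion attraction between the fragments would pull the barrier down, and that alkyl substitution on the alkene would help as well. The forecaster pictured the bond from the terminal carbon C4 to C6 as the shorter of the forming bonds. The forecaster argued that C1-O3 would be the longer bond, with O3 as the more electronegative terminus and the substituent on C1.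

What is the barrier? Behind structures and energies stands the neural network potential OrbMol v2. The potential was trained to match ωB97M-V/def2-TZVPD. Energies and geometries both include a correction from a small network trained on like steps at the potential's target DFT level. Gas-phase electronic energy is meant, counted from the separated molecules. The calculation returns an activation barrier of 11.4 kcal/mol. The blind guess of 10.5 kcal/mol for the barrier turned out 0.9 kcal/mol too low. The barrier is that of a single starting conformer.

What of the overall energy of the step? Here the computed step shows an energy change of -49.2 kcal/mol between the separate, relaxed molecules of both sides.

GFN2-xTB yielded both the charges and the Wiberg bond orders. How far have the bonds changed at the transition state? The saddle point shows C4-C6 with a bond order of 0.27 at the saddle point and C1-O3 with a bond order of 0.20. Beside these it has C4-C1 with a bond order of 1.69, C6-N9 with a bond order of 2.11 and N9-O3 with a bond order of 1.36.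

How long are the forming bonds? The finished ring has a C4-C6 distance of 1.51 Å at the product end and C1-O3 measuring 1.44 Å at the end of the path. The optimised saddle point has C4-C6 of length 2.16 Å. The forecast of 2.25 Å for C4-C6 came out 0.09 Å too long. The other forming bond appears there as C1-O3 measuring 2.27 Å at the transition state. The forecast of 2.40 Å for C1-O3 proved 0.13 Å too long.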